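How much of the new ring is already built at the saddle point of this step? The step as drawn: `N#Cc1ccc([C:1]#[N+:6][CH2-:8])cc1.N#CC[N:7]=[CH2:2]>>N#CC[N:7]1[CH2:8][N:6]=[C:1](c2ccc(C#N)cc2)[CH2:2]1`. As drawn, from left to right, this step is a 1,3-dipolar cycloaddition of a nitrile ylide to an imine. Here partner A is `[CH2-:8][N+:6]#[C:1]c1ccc(C#N)cc1`, which bears C1, N6 and C8, and partner B is `[CH2:2]=[N:7]CC#N`, which bears C2 and N7.

Reading the structures: C1 carries a benzene ring with a cyano group para to it and is triply bonded to N6, which has a formal positive charge; C8 is a methylene end with a formal negative charge. In partner B, C2 is a methylene end doubly bonded to N7, and N7 carries a cyanomethyl group. The product ring has five members. C1-C2 and C8-N7 are the new bonds, C1-N6 drops to a double bond, and C2-N7 drops to a single bond. Open questions for later me: how long are the new bonds at the saddle point, how far has each come, which partner gives up charge, and what does the climb cost?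

Lengths come up front. The optimised structure has lengths of 2.19 Å for C1-C2 and 2.49 Å for C8-N7 at the transition state, and it shows a single imaginary frequency of 294i cm-1. The ring at the end of the path has C1-C2 measuring 1.52 Å at the product end of the path and C8-N7 measuring 1.47 Å.

For how far each bond has come, I need a yardstick. The bond orders are of Wiberg's kind, in the IAO basis and the charges are IAO charges, at B3LYP-D3(BJ)/def2-SVP. The saddle point carries a C1-C2 bond order of 0.32 at the transition state and a C8-N7 bond order of 0.21. C1-C2 stands at 33% of its change in bond order, and C8-N7 stands at 22% of its change in bond order. On average the two forming bonds stand at 27% of their change in bond order. The bonds already present in the two molecules stand at a C2-N7 bond order of 1.64 and a C8-N6 bond order of 1.51. The saddle point is early. The path has a single stage, with a synchronicity of 0.80 at the transition state.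

Now the charge flow. Partner A has given up 0.20 e of charge at the transition state, and partner B has taken up 0.20 e of charge at the transition state. On the frontier orbitals, the gap from the HOMO of partner B to the LUMO of partner A at B3LYP-D3(BJ)/def2-SVP, 5.4 eV, is larger than the gap from the HOMO of partner A to the LUMO of partner B at B3LYP-D3(BJ)/def2-SVP, 5.0 eV.

Now the climb. Unless the sentence names something else, read every energy as electronic energy at ωB97M-V/def2-TZVP on geometries from B3LYP-D3(BJ)/def2-SVP in the gas phase and every barrier as measured from the complex of the two partners. The calculation gives a 9.8 kcal/mol barrier above the complex of the two partners, in electronic energy at ωB97M-V/def2-TZVP//B3LYP-D3(BJ)/def2-SVP in the gas phase. What does it cost to bend each partner into shape? In the calculation, the electronic distortion energy of partner A at B3LYP-D3(BJ)/def2-SVP in the gas phase, 11.0 kcal/mol, is larger than that of partner B, 7.1 kcal/mol. Alongside that comes an electronic interaction energy of -20.1 kcal/mol between the two distorted partners at the transition state at B3LYP-D3(BJ)/def2-SVP in the gas phase. The step ends with a reaction energy that comes to -63.1 kcal/mol between the minima at the two ends of the path, in electronic energy at ωB97M-V/def2-TZVP//B3LYP-D3(BJ)/def2-SVP in the gas phase.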